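Which bonds change in `CC[n:6]1[n:5][c:1](C(OC)OC)[o:3][c:8]1=O>>CC[N-:6][N+:5]#[C:1]C(OC)OC.O=[C:8]=[O:3]`, and where does this step stand in its class?

In `CC[n:6]1[n:5][c:1](C(OC)OC)[o:3][c:8]1=O` an ethyl group sits on N6, a dimethoxymethyl group sits on C1, and C8 carries a carbonyl oxygen. The step drawn here, read from left to right, is a loss of carbon dioxide from a 1,3,4-oxadiazol-2(3H)-one to a nitrile imine.

The reactant is a five-membered ring that runs N6, N5, C1, O3, C8 and back to N6. It bears no formal charge. C1 has N5 and O3 as its ring neighbours, and C8 has N6 and O3. Two ring bonds break: C1-O3 and N6-C8. These two cuts divide the ring into a chain of C1, N5 and N6 and a fragment of C8 and O3 with the carbonyl oxygen. No new bond joins two atoms that were apart in the reactant.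

One product, `CC[N-:6][N+:5]#[C:1]C(OC)OC`, is the open chain. N6 carries a formal negative charge and N5 a formal positive charge, and C1-N5 is drawn as a triple bond. C1 has two neighbours, N5 and the dimethoxymethyl carbon. The other product, `O=[C:8]=[O:3]`, is carbon dioxide, in which C8 has two neighbours, O3 and the carbonyl oxygen, and C8-O3 is drawn as a double bond.

Electronic energies in the gas phase are used throughout; both levels are run on one set of geometries, from B3LYP-D3(BJ)/def2-SVP; a reaction energy is the difference between the separate, relaxed molecules of the two sides. This step's reaction energy is 41.8 kcal/mol at B3LYP/def2-SVP and 46.5 kcal/mol at B3LYP-D3(BJ)/def2-SVP: a shift of +4.7 kcal/mol. In this class, with 111 steps counted, shifts run from +3.9 kcal/mol to +5.1 kcal/mol in eight cases of ten, with a median of +4.6 kcal/mol; this step, one of those counted, lies inside that span. With a further step of this class in hand, its reaction energy at B3LYP/def2-SVP plus 4.6 kcal/mol stands for the one at B3LYP-D3(BJ)/def2-SVP, give or take 0.7 kcal/mol, as far as that span reaches from the median; the margin tells how well the one level can stand in for the other in this class, not how accurate either is. On this step: 41.8 kcal/mol plus 4.6 kcal/mol gives 46.4 kcal/mol; at B3LYP-D3(BJ)/def2-SVP the calculation gives 46.5 kcal/mol, a gap of 0.1 kcal/mol, inside the margin.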